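Which bonds have to be made and broken in `CCC[CH2:8][CH2:7][O:1][C:2](SC)=[S:9]>>CCC[CH:8]=[CH2:7].CS[C:2](=[O:1])[SH:9]`?

The step drawn here, read from left to right, is a Chugaev elimination.

Take the bonds one at a time. One bond forms, H8-S9, and two bonds break, H8-C8 and C7-O1. Three other bonds change their order: C8-C7 rises to a double bond, O1-C2 rises to a double bond, and C2-S9 drops to a single bond. C7-O1 is the bond that joins the carbon chain to the sulfur-bearing part of the molecule, and H8-C8 lies one carbon along that chain.

Now look at where those labels sit in the reactant, `CCC[CH2:8][CH2:7][O:1][C:2](=[S:9])SC`. It has a straight chain of five carbons. C7 is the end carbon of that chain: it carries two hydrogens and is bonded to O1. C8 is the next carbon along: it carries H8, a second hydrogen and a propyl group, and it is bonded to C7. O1 links C7 to C2. Besides O1, C2 bears S9, a terminal sulfur joined to it by a double bond, and a methylthio group. The propyl group and the methylthio group stand outside the list of changing bonds, and each passes into a product as drawn.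

At the saddle point the reacting atoms form a ring of six atoms: C8, H8, S9, C2, O1 and C7.

The products are `[CH2:7]=[CH:8]CCC`, a terminal alkene with the propyl group on C8, and `CS[C:2](=[O:1])[SH:9]`, in which C2 keeps the methylthio group and S9 now bears the former H8.

Gas phase, electronic energies, barriers from the reactant at its lowest located minimum; the geometries come from B3LYP-D3(BJ)/def2-SVP.

From B3LYP-D3(BJ)/def2-SVP to B3LYP-D3(BJ)/def2-TZVP this step's barrier goes from 38.8 kcal/mol to 37.5 kcal/mol: by -1.3 kcal/mol.

The 105 steps of its class computed alike show -1.6 kcal/mol in the median for that change, eight of ten between -2.3 kcal/mol and -1.0 kcal/mol: this step lies inside that span.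

The barrier at B3LYP-D3(BJ)/def2-SVP with the class's median added came within 0.7 kcal/mol of the barrier at B3LYP-D3(BJ)/def2-TZVP in eight of ten or more of these steps: allow for as much on a next step of the class.

For this step the sum is 37.2 kcal/mol and the barrier at B3LYP-D3(BJ)/def2-TZVP 37.5 kcal/mol: 0.3 kcal/mol apart, within the allowance; without the median added the miss is 1.3 kcal/mol; this step is one of the 105 steps counted.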